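The ring of `O=c1o[cH:7][cH:6][cH:1][c:4]1C(F)(F)F` has six members. In it, C4 carries the trifluoromethyl group and is bonded to the carbonyl carbon, while C7 carries a hydrogen and is bonded to the ring oxygen; C6 and C1 stand between C7 and C4, each with its hydrogen. In `[CH:9]#[C:8]C1CC1`, C8 carries the cyclopropyl group and C9 carries a hydrogen. The step as drawn is `O=c1o[cH:7][cH:6][cH:1][c:4]1C(F)(F)F.C1CC1[C:8]#[CH:9]>>O=C1O[C@H:7]2[CH:6]=[CH:1][C@:4]1(C(F)(F)F)[CH:9]=[C:8]2C1CC1`. The step drawn here, read from left to right, is a Diels-Alder reaction of a 2-pyrone with an alkyne. The new bonds join C4 to C9 and C7 to C8, and a new ring closes through C4, C1, C6, C7, C8 and C9. In the drawing, C1-C6 rises to a double bond, C4-C1 and C6-C7 drop to single bonds, and C9-C8 goes from triple to double. C4 and C7 stay linked through the carbonyl carbon and the ring oxygen.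

The forecaster reasoned that the ring oxygen, the carbonyl group and the trifluoromethyl group would pull density from the ring. It reasoned that the cyclopropyl group on C8 would donate into the triple bond and make C9 the nucleophilic end. That pairing should bring C9 onto C4 and leave C7-C8 to complete the ring afterward. The forecaster expected C4-C9 to change before C7-C8. The forecaster judged an intermediate implausible and expected the path to run in one stage. The forecaster reasoned that an alkyne would be a poor partner and that the pyrone would have to give up its delocalization. It expected the substituents to lower the barrier only partly. The transition state should lie central, neither early nor late.

From the reactant end, the bonds to follow are C4-C9 and C7-C8. Bond orders are Wiberg bond orders in the IAO basis and charges are IAO charges. Barriers are counted from the complex of the two partners; unless something else is named they are given in electronic energy, in the gas phase, at B3LYP-D3(BJ)/def2-SVP. Take these two bonds: 3% into the stretch of the path in which the bonds change, the electronic energy at B3LYP-D3(BJ)/def2-SVP in the gas phase stands at 14.6 kcal/mol above the complex of the two partners; C4-C9 is 2.58 Å long (bond order 0.06), C7-C8 is 2.64 Å long (0.05).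

Where does the transition state lie? The transition state lies at 42% of the stretch of the path in which the bonds change. The blind forecast that the transition state would be central does not hold: the two forming bonds have made 35% of their change in bond order at the transition state, on average: by that measure (under 40% early, over 60% late) it is early; where it lies on the way, in per cent of the stretch, is another measure.

How high does the path go? The calculation gives a 27.8 kcal/mol barrier in electronic energy above the complex of the two partners at ωB97M-V/def2-TZVP//B3LYP-D3(BJ)/def2-SVP in the gas phase. The path itself passes over a 25.5 kcal/mol barrier in electronic energy above the complex of the two partners at B3LYP-D3(BJ)/def2-SVP in the gas phase. The blind forecast of 24.0 kcal/mol for the barrier in electronic energy above the complex of the two partners at B3LYP-D3(BJ)/def2-SVP in the gas phase came out 1.5 kcal/mol too low, which counts as a hit.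

Do C4-C9 and C7-C8 change together or one after the other? C4-C9 reaches half of its change at 54% of the stretch of the path in which the bonds change, and C7-C8 reaches half of its change at 51% of that stretch. C7-C8 and C4-C9 are about equally far along at the transition state. The blind forecast that C4-C9 would change before C7-C8 along the path stays open: the calculation does not settle it. As for the shape of the path, the forecast that the path would run in one stage holds: along the path the bonds change in one stage.

Back to C4-C9 and C7-C8: 99% into the stretch of the path in which the bonds change, the electronic energy at B3LYP-D3(BJ)/def2-SVP in the gas phase stands at 15.0 kcal/mol below the complex of the two partners; C4-C9 is 1.69 Å long (bond order 0.90), C7-C8 is 1.57 Å long (0.94). The point at 99% of that stretch is not the path's end: its energy stands 15.2 kcal/mol above the minimum at the product end of the path. The step has a -30.2 kcal/mol reaction energy in electronic energy between the minima at the two ends of the path at B3LYP-D3(BJ)/def2-SVP in the gas phase.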